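`CC(=O)O[C@:2]1(C)[CH2:6][CH:4]=[N:9]1>>CC(=O)O/[C:2](C)=[N:9]/[CH:4]=[CH2:6]`

`C[C@:2]1(c2ccc(Br)cc2)[CH2:6][CH:4]=[N:9]1>>C/[C:2](c1ccc(Br)cc1)=[N:9]\[CH:4]=[CH2:6]`

One class holds both reactions shown: taken from left to right as drawn, either one is a four-electron ring opening of a 1-azetine.

The acetoxy member and the 4-bromophenyl member share a methyl group on C2, and in each the changes of bonding fall on the same four atoms: C2, C6, C4 and N9. Each left-hand side is a four-membered ring holding one nitrogen atom and one carbon-nitrogen double bond. Each right-hand side is an open chain. C6-C2 breaks, and the ring is gone with it. N9-C2 rises to a double bond, and C6-C4 rises to a double bond. C4-N9 drops to a single bond. C6 is now the methylene end of the chain, and the right-hand side holds no bond between atoms that were unbonded on the left.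

The one group that is changed stands on C2. In the acetoxy member it is the acetoxy group, bonded to C2 through an oxygen atom. In the 4-bromophenyl member it is the 4-bromophenyl group, bonded to C2 through a ring carbon, with the bromine at the opposite ring position. On the left-hand side the group sits on an atom of the bond that breaks. On the right-hand side it sits on that same atom, now a carbon of the N9-C2 double bond. The carbonyl of the acetoxy group and the bromine lie further off on both sides.

Lower means more negative or less positive, and a lower member is named only where the two differ by more than 1.0 kcal/mol; only the level changes; the reaction energies stay electronic and in the gas phase; right-hand side less left-hand side, taken between the reactant and the product, each at its lowest located minimum: that is either member's reaction energy; the same structures, those optimised at B3LYP-D3(BJ)/def2-SVP, are used at both levels.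

For the reaction energy at M06-2X/def2-TZVP the calculation returns -6.9 kcal/mol for the acetoxy member and -8.2 kcal/mol for the 4-bromophenyl member; the 4-bromophenyl member's reaction energy is the lower of the two, by 1.3 kcal/mol.

The acetoxy member has a reaction energy of -4.7 kcal/mol at ωB97M-V/def2-TZVP, the 4-bromophenyl member one of -5.3 kcal/mol; with a difference of 0.6 kcal/mol no lower member is named.

Run the 4-bromophenyl member's reaction forwards and the acetoxy member's backwards, on paper: the energy of that exchange is the 4-bromophenyl member's reaction energy less the acetoxy member's.

The step from M06-2X/def2-TZVP to ωB97M-V/def2-TZVP changes the reaction energy of the acetoxy member by +2.2 kcal/mol and that of the 4-bromophenyl member by +2.9 kcal/mol; the difference reads -1.3 kcal/mol at M06-2X/def2-TZVP and -0.6 kcal/mol at ωB97M-V/def2-TZVP and so changes by 0.7 kcal/mol.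

For 399 pairs from 336 reactions of the class, the median sizes are 2.1 kcal/mol for the shift of a reaction energy and 0.2 kcal/mol for the change of a difference; in eight pairs out of ten the change stays at 0.6 kcal/mol or less; ranking is possible at M06-2X/def2-TZVP for 296 pairs: at ωB97M-V/def2-TZVP the ranking comes out the same in 273, opposite in none, too close to call in 23; this pair was itself counted.

For a pair of the class that was not counted, the difference at ωB97M-V/def2-TZVP can be put equal to the one at M06-2X/def2-TZVP, a rule that is off by 0.6 kcal/mol or less eight times out of ten; of the 296 ranked pairs the ranking survives in 273; single reaction energies are shifted at least twice as much, 2.1 kcal/mol against 0.2 kcal/mol in the median; the 0.6 kcal/mol reflects how the differences scatter, not how accurate either level is.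

This pair's own difference changes by 0.7 kcal/mol between the two settings, outside the rule's 0.6 kcal/mol; the 4-bromophenyl member lies lower at M06-2X/def2-TZVP, while at ωB97M-V/def2-TZVP no lower member can be named.

How often such an estimate holds was counted on some computed cases of the class; for further cases it may hold less often.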